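I start with the drawing: `C/[CH:9]=[CH:8]/[CH2:6][O:2]/[CH:3]=[CH:5]/c1cccc(C#N)c1`. C9 carries a methyl group. C9 is double-bonded to C8. C8 is joined to C6, a methylene carbon. C6 is bonded to the ether oxygen O2. On its other side O2 is bonded to C3. C3 is double-bonded to C5. C5 carries an aryl ring, and that ring has a cyano group at its meta position. Both double bonds are drawn trans. I count along the chain: C5, C3, O2, C6, C8, C9. That makes six atoms in a row, with the aryl ring on one end and the methyl group on the other. A bond between those two ends would close a ring of six atoms.

Now what has to happen: `C/[CH:9]=[CH:8]/[CH2:6][O:2]/[CH:3]=[CH:5]/c1cccc(C#N)c1>>C[C@H:9]([CH:8]=[CH2:6])[C@H:5](c1cccc(C#N)c1)[CH:3]=[O:2]`. C5-C9 forms. O2-C6 breaks. C3-O2 rises to a double bond. C6-C8 rises to a double bond. C5-C3 drops to a single bond. C8-C9 drops to a single bond. C3 ends up as an aldehyde carbon. C5 and C9 each end up with four different groups, and I now have two new stereocentres side by side.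

Next, the fork. Both paths make and break the same bonds. They go by different names: chair and boat. Each name says how the six atoms of the ring lie at the saddle point, roughly as in that form of cyclohexane. The chair path ends at `[CH2:6]=[CH:8][C@@H:9](C)[C@@H:5]([CH:3]=[O:2])c1cccc(C#N)c1`. The boat path ends at `[CH2:6]=[CH:8][C@@H:9](C)[C@H:5]([CH:3]=[O:2])c1cccc(C#N)c1`. I compare the two drawings. They carry the same configuration at C9 and opposite configurations at C5.

What would one guess from the structures alone? The forecaster pictured the chair with both groups in pseudoequatorial positions. It reasoned that the aryl ring and the methyl group would point away from each other there. It thought that the boat would eclipse the two ends across the forming bond. The forecaster argued that the aryl ring and the methyl group would come close in that shape. It judged that the cyano group would act on both paths equally. It reasoned that nothing in this open chain would force the boat. The forecaster expected that the chair path would have the lower barrier, and it expected a gap of ordinary size.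

Unless something else is named, barriers are counted from the reactant at its lowest located minimum and given in electronic energy, in the gas phase, at ωB97M-V/def2-TZVP//B3LYP-D3(BJ)/def2-SVP. The blind forecast that the chair path would have the lower barrier holds: the barrier in electronic energy above the reactant at its lowest located minimum at ωB97M-V/def2-TZVP//B3LYP-D3(BJ)/def2-SVP in the gas phase on the boat path, 33.9 kcal/mol, is higher than that on the chair path, 30.8 kcal/mol. Now the size of the gap: the blind forecast of 4.0 kcal/mol for the gap by which the chair path would lie below the other, both barriers taken in electronic energy above the reactant at its lowest located minimum at ωB97M-V/def2-TZVP//B3LYP-D3(BJ)/def2-SVP in the gas phase, came out 0.9 kcal/mol too large, which counts as a hit. I fix the gap in my notes: the barrier in electronic energy above the reactant at its lowest located minimum at ωB97M-V/def2-TZVP//B3LYP-D3(BJ)/def2-SVP in the gas phase of the boat path lies 3.1 kcal/mol above that of the chair path, and the chair path is favoured over the boat path, of the paths computed.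

Now I go to the saddle points and ask what each one looks like. I need a yardstick for how far a bond has come: bond orders are Wiberg bond orders in the IAO basis, at B3LYP-D3(BJ)/def2-SVP. I take the chair. The optimised structure has lengths of 2.44 Å for C5-C9 and 2.04 Å for O2-C6 at the chair transition state. At the chair transition state, C5-C9 is less advanced than O2-C6. Now the boat. Its optimised structure has lengths of 2.51 Å for C5-C9 and 2.09 Å for O2-C6 at the boat transition state. O2-C6 is further along than C5-C9 at the boat transition state.

I set the two side by side, one question at a time. How far have the bonds come on the two paths? The mean share of their change in bond order that the two forming and breaking bonds have made at the chair transition state, 45%, and that at the boat transition state, 46%, are about the same. How even is the change across the two bonds? The synchronicity at the chair transition state, 0.60, is larger than that at the boat transition state, 0.53. What about the breaking bond? O2-C6 at the chair transition state, 2.04 Å, is shorter than that bond at the boat transition state, 2.09 Å. Where on the path do the saddle points stand? The transition state is central in both paths.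

I have one more pair of barriers on hand. The barrier in electronic energy above the reactant at its lowest located minimum at B3LYP-D3(BJ)/def2-SVP in the gas phase on the boat path, 27.1 kcal/mol, is higher than that on the chair path, 24.8 kcal/mol. Then the products. The reaction energy in electronic energy between the reactant and the product, each at its lowest located minimum at ωB97M-V/def2-TZVP//B3LYP-D3(BJ)/def2-SVP in the gas phase on the chair path, -12.0 kcal/mol, is higher than that on the boat path, -13.3 kcal/mol.

Does the barrier go along with the C5-C9 distance at the transition state?

In this pair the lower barrier in electronic energy above the reactant at its lowest located minimum at ωB97M-V/def2-TZVP//B3LYP-D3(BJ)/def2-SVP in the gas phase goes with the shorter C5-C9 distance at the transition state.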